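In `C[O:4][C:8](N)(O)[CH:9]=[C:2]=[NH:5]>>[H]/[N:5]=[C:2]([O:4]C)\[CH:9]=[C:8](\N)O`, C2-O4 forms. C8-O4 breaks in the same step. A carbon-oxygen bond forms, a carbon-oxygen bond breaks, a carbon-carbon single bond becomes a double bond and a carbon-carbon double bond becomes a single bond: this pattern the step shares with the other members of its class, steps that start from one molecule, all from two public data sets, all recomputed alike. Membership goes by the changing bonds and by which of them share an atom, not by what else the molecule bears; the largest member has 10 non-hydrogen atoms.

The reactant `C[O:4][C:8](N)(O)[CH:9]=[C:2]=[NH:5]` is a single open-chain molecule. C8 is a saturated carbon with four single bonds: to O4, to an amino group, to a hydroxyl group and to C9. O4 is the oxygen of a methoxy group, and its methyl group is its only other partner. C9 carries one hydrogen and is double-bonded to C2. C2 is double-bonded in turn to N5, which also carries one hydrogen, and C9, C2 and N5 make up a cumulated chain with C2 at its centre. C2 bears no oxygen in the reactant. In the step, O4 takes its methyl group along from C8 to C2. C2-C9 drops to a single bond and C8-C9 rises to a double bond. In the product `[H]/[N:5]=[C:2](\[CH:9]=[C:8](\N)O)[O:4]C`, C2 bears the methoxy group, and C8 bears its amino and hydroxyl groups on a new double bond to C9. At the saddle point, O4, C2, C9 and C8 form a ring of four atoms, and N5 lies outside it.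

Barriers from the minimum at the reactant end of the path, in electronic energy, in the gas phase, on geometries optimised at B3LYP-D3(BJ)/def2-SVP. +2.7 kcal/mol: by so much this step's barrier moves from B3LYP-D3(BJ)/def2-SVP, 34.2 kcal/mol, to ωB97M-V/def2-TZVP, 36.9 kcal/mol. Eight of ten of the 302 steps of its class computed alike show a move between -1.5 kcal/mol and +4.4 kcal/mol, with a median of +0.7 kcal/mol: this step lies inside that span. Here the allowance outweighs the class's median move, +0.7 kcal/mol; for a next step computed alike expect the barrier at ωB97M-V/def2-TZVP within 3.7 kcal/mol of its barrier at B3LYP-D3(BJ)/def2-SVP plus the class's median: eight of ten or more of the counted steps lay inside. If nothing is added, this step's barrier at B3LYP-D3(BJ)/def2-SVP is 2.7 kcal/mol off the one at ωB97M-V/def2-TZVP; the class's median added gives a sum of 34.9 kcal/mol, 2.0 kcal/mol away: within the allowance. This step belongs to the 302 steps counted.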